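What barrier does this step have in each of two kinds of calculation, where does it stand among the steps of its class, and what should I allow for on a next step?

Let us begin with the drawing, `N#CC[C:3]#[N+:9][S-:6].C1C[C:1](=[O:7])CCO1>>N#CC[C:3]1=[N:9][S:6][O:7][C:1]12CCOCC2`, and with what sits at the reacting atoms: C3 carries a methylene group with a cyano group on it, and C1, the carbonyl carbon of a six-membered ring, has a methylene group on each side. The step drawn here, read from left to right, is a 1,3-dipolar cycloaddition of a nitrile sulfide to a carbonyl group. This way round is one of two ways in which these two partners could add; calculation alone does not settle which way such partners take in an experiment. In the nitrile sulfide `N#CC[C:3]#[N+:9][S-:6]`, C3 is triply bonded to N9, N9 bears the formal positive charge, and the terminal S6 bears the formal negative charge. In the ketone `[O:7]=[C:1]1CCOCC1`, O7 is doubly bonded to C1, and the ring oxygen stands opposite C1. Two bonds form: C3-C1 and S6-O7. C3-N9 drops to a double bond, and C1-O7 drops to a single bond. The new ring has five members, C3, N9, S6, O7 and C1, and carries no formal charge; C1 is now a spiro carbon shared with the six-membered ring, bonded to C3 and O7 beside its two methylene groups.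

On geometries from B3LYP-D3(BJ)/def2-SVP throughout: electronic energies in the gas phase, with barriers from the separated molecules. At B3LYP/def2-SVP this step's barrier is 22.7 kcal/mol, at B3LYP-D3(BJ)/def2-SVP 14.1 kcal/mol: a move by -8.6 kcal/mol. The class's own record, 52 steps computed alike: a median move of -7.7 kcal/mol, eight of ten from -9.1 kcal/mol to -6.0 kcal/mol: this step lies inside that span. Take what B3LYP/def2-SVP gives for the barrier of a next step computed alike, add the class's median, and the result estimates the B3LYP-D3(BJ)/def2-SVP barrier within an allowance of 1.7 kcal/mol: of the steps counted, eight of ten or more bear that out. Taken as it is, this step's barrier at B3LYP/def2-SVP misses the one at B3LYP-D3(BJ)/def2-SVP by 8.6 kcal/mol; counting the median in, the sum is 15.0 kcal/mol, the distance 0.9 kcal/mol: within the allowance. The 52 steps counted do not include this step.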